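Notes to self, reading `[H]/N=C(/C)C(=C)[N:3]=[O:2].[OH2:9]>>[H]/N=C(/C)C(=C)[N:3]([OH:2])[OH:9]` off the drawing. The nitroso group, N3 double-bonded to O2, sits on a vinyl carbon that also carries a terminal methylene group. That same carbon is bonded to an imine carbon bearing a methyl group. The partner is water, `[OH2:9]`, with H9 on O9. Comparing the two sides: N3-O9 forms, O2-H9 forms, O9-H9 breaks, and N3-O2 drops to a single bond. The product `[H]/N=C(/C)C(=C)[N:3]([OH:2])[OH:9]` has two hydroxyl groups on N3. The four reacting atoms N3, O2, H9 and O9 close a four-membered ring at the saddle point.

What would one guess from the structures alone? The forecaster reasoned that a proton transfer wants a nearly linear arrangement of its three atoms, which it thought a four-membered ring could not offer. The forecaster argued that the nitroso group would give up its conjugation with the vinyl and imine units in the product, so the product should be weakly bound or unfavourable and the barrier should be raised. The forecaster thought the nitroso nitrogen a soft electrophilic centre, so it expected a barrier somewhat under that of the same addition to a simple carbonyl. On the geometry, the forecaster pictured the water bond to H9 as stretched past its resting value while the new bond to N3 would still be long. It therefore expected O9-H9 to be further along than N3-O9.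

The energies are electronic energies at B3LYP-D3/TZVP in the gas phase, each side as the set optimised it, each molecule on its own: the energies and the saddle point come from the RGD1 data set, which assigned the saddle point to this reaction with a trained classifier and reports no path followed from it at a DFT level. Ours are the bond orders (Wiberg, IAO basis) and the IAO charges, at B3LYP-D3(BJ)/def2-SVP on the set's geometries.

How long are the three bonds in the ring? The calculation gives lengths of 1.81 Å for N3-O9 and 1.22 Å for O2-H9 and 1.25 Å for O9-H9 at the transition state. On the heavy-atom bond: the forecast of 1.80 Å for N3-O9 is 0.01 Å shorter than the calculated value and counts as a hit. On the bond of water that breaks: the forecast of 1.20 Å for O9-H9 is 0.05 Å shorter than the calculated value and counts as a hit.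

How far has each bond come? For the proton's two bonds the calculation gives O9-H9 with a bond order of 0.42 and O2-H9 with a bond order of 0.43, and O9-H9 and O2-H9 are about equally far along at the transition state. For the heavy-atom bond, N3-O9 has made 65% of its change in bond order at the transition state. On O9-H9 against N3-O9: the blind forecast that O9-H9 would be further along than N3-O9 at the transition state has the numbers leaning against it: they put N3-O9 ahead, though not by enough on every measure for a firm call. Averaged over the ring, the three forming and breaking bonds have made 56% of their change in bond order on average at the transition state, and this is a central transition state. The old double bond shows up as N3-O2 with a bond order of 1.19 at the transition state.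

Where does the charge sit around the proton? The calculation puts a charge of 0.35 e on H9, between a charge of -0.46 e on O2 and a charge of -0.51 e on O9.

Now the energies. The calculation gives a barrier of 51.9 kcal/mol above the separate reactants. On that height: the blind forecast of 38.0 kcal/mol for the barrier lies 13.9 kcal/mol under the calculated value. Comparing the two sides, the calculation gives a reaction energy of 8.9 kcal/mol. For the back reaction it gives a reverse barrier above the product that comes to 43.0 kcal/mol.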